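Before any energy, what do the structures themselves show? The reaction as drawn is `N#CC[N:4]=[N+:8]=[N-:7].CCO[CH:2]=[C:5](C)C>>CCO[C@@H:2]1[N:4](CC#N)[N:8]=[N:7][C:5]1(C)C`. In the azide `N#CC[N:4]=[N+:8]=[N-:7]`, N4 carries a cyanomethyl group, and the chain of nitrogens runs on through N8 to the terminal N7. In the alkene `CCO[CH:2]=[C:5](C)C`, C2 carries an ethoxy group and one hydrogen, while C5 carries two methyl groups. The two ends of the carbon-carbon double bond thus carry different groups.

As drawn, from left to right, this step is a 1,3-dipolar cycloaddition of an azide to an alkene.

Which bonds have to change? Two bonds form, N4-C2 and N7-C5. N4-N8 drops to a single bond, and C2-C5 drops to a single bond. In the product `CCO[C@@H:2]1[N:4](CC#N)[N:8]=[N:7][C:5]1(C)C`, the atoms C2, N4, N8, N7 and C5 make up a ring of five atoms, with the cyanomethyl group on N4, the ethoxy group on C2 and both methyl groups on C5.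

What has to be known next? How high is the barrier of this step, and how much of that number depends on the level at which it is taken? The saddle point and the minima on both sides were optimised at B3LYP-D3(BJ)/def2-SVP. Each of the other levels is a single point on those geometries. For the energies, here the level is B3LYP-D3(BJ)/def2-SVP in the gas phase, energies are told in electronic energy and a barrier is measured from the separated molecules, save where something else is named.

Before trusting any single barrier, a careful reader wants the shifts. What happens when the basis set alone changes and the functional stays? The calculation has it that set against B3LYP-D3(BJ)/def2-SVP, B3LYP-D3(BJ)/def2-TZVP//B3LYP-D3(BJ)/def2-SVP raises the barrier, counted from the separated molecules, by 4.2 kcal/mol; both barriers are in electronic energy in the gas phase. What happens when functional and basis set change in one move? As computed, set against B3LYP-D3(BJ)/def2-SVP, M06-2X/6-31G(d)//B3LYP-D3(BJ)/def2-SVP raises the barrier, counted from the separated molecules, by 4.4 kcal/mol; both barriers are in electronic energy in the gas phase. And what happens when the functional alone changes and the basis set stays? In the calculation, set against B3LYP-D3(BJ)/def2-SVP, PBE0-D3(BJ)/def2-SVP//B3LYP-D3(BJ)/def2-SVP moves the barrier, counted from the separated molecules, by 0.3 kcal/mol: the two values count as about the same; both barriers are in electronic energy in the gas phase.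

With the shifts in hand, what are the barriers themselves? Computed level by level, on the geometries optimised at B3LYP-D3(BJ)/def2-SVP, the saddle point's and those of the minima on both sides, the barrier in electronic energy above the separated molecules in the gas phase comes to 9.1 kcal/mol at B3LYP-D3(BJ)/def2-SVP, 13.3 kcal/mol at B3LYP-D3(BJ)/def2-TZVP, 13.5 kcal/mol at M06-2X/6-31G(d) and 9.4 kcal/mol at PBE0-D3(BJ)/def2-SVP.

That leaves the other end of the path. What reaction energy belongs to each of these levels? The geometry's own level gives a -34.1 kcal/mol reaction energy between the separate, relaxed molecules of the two sides, in electronic energy at B3LYP-D3(BJ)/def2-SVP in the gas phase. Then comes a -26.8 kcal/mol reaction energy between the separate, relaxed molecules of the two sides, in electronic energy at B3LYP-D3(BJ)/def2-TZVP//B3LYP-D3(BJ)/def2-SVP in the gas phase. Next stands a -42.1 kcal/mol reaction energy between the separate, relaxed molecules of the two sides, in electronic energy at M06-2X/6-31G(d)//B3LYP-D3(BJ)/def2-SVP in the gas phase. The last entry is a -41.3 kcal/mol reaction energy between the separate, relaxed molecules of the two sides, in electronic energy at PBE0-D3(BJ)/def2-SVP//B3LYP-D3(BJ)/def2-SVP in the gas phase. Outside that comparison, ωB97M-V/def2-TZVP, which benchmarks usually find more accurate, gives this step a barrier of 15.9 kcal/mol and a reaction energy of -37.9 kcal/mol on the same geometries.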